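`[H]/[O+:2]=[C-:4]/[C:1]1(C)C(C)(C)O[C:3]1=O`

What has to be known before anything is claimed about this step? The ring in which the bonds change comes ahead of everything else: it has three atoms, C1, C3 and C4. In the reactant `[H]/[O+:2]=[C-:4]/[C:1]1(C)C(C)(C)O[C:3]1=O` two sides of that triangle are already bonds. C1 is a ring carbon of a four-membered lactone and carries a methyl group; C3 is the carbonyl carbon of that lactone, bonded to C1 and to the ring oxygen; C4 hangs outside the lactone ring on C1, is drawn with a negative formal charge and is doubly bonded to O2, which bears a hydrogen and a positive formal charge. The third side of the triangle, between C3 and C4, is open.

The product `CC1(C)O[C:3](=O)[C:4]([OH:2])=[C:1]1C` shows what has to happen. C3-C4 forms. C3-C1 breaks. The carbonyl carbon thus moves from C1 to its neighbour C4, and C4 is taken into the ring, so the four-membered lactone becomes a five-membered one. In the drawn structures C4-O2 drops to a single bond, leaving a hydroxyl group on C4, and C4-C1 rises to a double bond.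

Three things are open. Where on the path does the transition state lie? How high is it? And does the carbonyl carbon let go of C1 and take hold of C4 in one motion or in sequence?

None of this can be weighed until the terms are fixed. On the energies, barriers are counted from the minimum at the reactant end of the path; unless something else is named they are given in electronic energy, in the gas phase, at B3LYP-D3(BJ)/def2-SVP. On the bonds, by bond order is meant the Wiberg bond order in the IAO basis.

The place to look now is the top of the path, and there the two distances from C3 to its old and its new partner. The calculation gives that at 31% of the stretch of the path in which the bonds change the electronic energy at B3LYP-D3(BJ)/def2-SVP in the gas phase is 8.8 kcal/mol above the minimum at the reactant end of the path, with C3-C4 at 1.94 Å (bond order 0.36), C3-C1 at 1.74 Å (0.56). The height of the step comes out as an 8.8 kcal/mol barrier in electronic energy above the minimum at the reactant end of the path at B3LYP-D3(BJ)/def2-SVP in the gas phase. How does a second method see the same geometries? It gives a 9.9 kcal/mol barrier in electronic energy above the minimum at the reactant end of the path at ωB97M-V/def2-TZVP//B3LYP-D3(BJ)/def2-SVP in the gas phase.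

One point says nothing about sequence, so the whole course of the two bonds has to be asked for. The calculation finds that along the path C3-C4 and C3-C1 change together.

What remains is the product end: how long is the new bond there, how much is left of the old one, and where does the energy stand? The calculation gives that at 95% of the stretch of the path in which the bonds change the electronic energy at B3LYP-D3(BJ)/def2-SVP in the gas phase is -23.1 kcal/mol above the minimum at the reactant end of the path, with C3-C4 at 1.52 Å (bond order 0.96), C3-C1 at 2.09 Å (0.10).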